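The bonds to make and break can be read, by their atom labels, from the step as drawn: `COc1ccc([Se@:9](=[O:5])[C@H:6](C)[CH3:1])cc1>>COc1ccc([Se:9][OH:5])cc1.C[CH:6]=[CH2:1]`. The step drawn here, read from left to right, is a selenoxide syn elimination. On the left stands one molecule, `COc1ccc([Se@](=O)C(C)C)cc1`. Its selenium, Se9, carries three groups: oxygen O5 on a double bond, a benzene ring with a methoxy group at the para position, and carbon C6. C6 bears one hydrogen, a methyl group and C1, a second methyl carbon, and H1 is one of the three hydrogens on C1. On the right stand two molecules. One is `COc1ccc([Se:9][OH:5])cc1`, in which Se9 holds the methoxy-bearing ring and O5, and O5 carries the former H1. The other is propene, `[CH2:1]=[CH:6]C`, with C1 as its methylene end and C6 as the middle carbon of the alkene. The new bond is H1-O5. H1-C1 breaks, with H1 passing from C1 to O5. C6-Se9 breaks as well. C1-C6 rises to a double bond. The link from Se9 to O5 is drawn double on the left and single on the right. Reaction energies are differences between the separate, relaxed molecules of the two sides; the energies are electronic, in the gas phase; both levels are run on one set of geometries, from B3LYP-D3(BJ)/def2-SVP. For this step the calculation gives a reaction energy of -2.2 kcal/mol at B3LYP/def2-SVP and of 5.6 kcal/mol at B3LYP-D3(BJ)/def2-SVP, a shift of +7.8 kcal/mol; the two levels give the reaction energy opposite signs. Within the class, over 99 counted steps, the shift has a median of +8.2 kcal/mol, eight of ten from +6.4 kcal/mol to +11.7 kcal/mol; this step, one of those counted, lies inside that span. Given a further step of the class, the reaction energy at B3LYP-D3(BJ)/def2-SVP is estimated as the one at B3LYP/def2-SVP plus 8.2 kcal/mol, with a margin of 3.5 kcal/mol (how far that span reaches from its median); it is the shift's spread that the margin measures: how near either level comes to the true value is another matter. Worked on this step, -2.2 kcal/mol plus 8.2 kcal/mol makes 6.0 kcal/mol, where B3LYP-D3(BJ)/def2-SVP gives 5.6 kcal/mol; the difference, 0.4 kcal/mol, is inside the margin.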